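Reactant end of the path, notes for later: `[N-:7]=[N+:8]=[O:9].COC(=O)C[C:1]#[CH:4]>>COC(=O)C[c:1]1[o:9][n:8][n:7][cH:4]1`. The step drawn here, read from left to right, is a 1,3-dipolar cycloaddition of nitrous oxide to an alkyne.

Two separate molecules stand here. The left one is a chain of three atoms, with N8 in the middle, bonded to both N7 and O9; N7 carries a formal minus and N8 a formal plus. The right one is an alkyne: C1 and C4 share the triple bond, C4 carries the hydrogen, and C1 carries a methylene that leads on to the ester group.

Reading the drawing, two bonds form, O9-C1 and N7-C4. O9 and N7 are the two ends of the chain and C1 and C4 are the two alkyne carbons, so a ring closes. The drawn product has a five-membered ring. Going round it: O9, N8, N7, C4, C1, back to O9. C1 ends up between O9 and C4 and bears the side chain with the ester group; C4 ends up between N7 and C1 and keeps its hydrogen. No drawn bond is lost outright: every pair of atoms joined on the left stays joined on the right. O9-N8, N8-N7 and C1-C4 all become ring bonds. The ester group and the methylene take no part in the drawn bond changes.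

Two conventions to keep straight. The setting, unless another is named: electronic energy, B3LYP-D3(BJ)/def2-SVP, the gas phase, with a barrier measured from the complex of the two partners. The bond orders are of Wiberg's kind, in the IAO basis and the charges are IAO charges.

Watching O9 with C1 and N7 with C4, the point at 3% of the stretch of the path in which the bonds change has an electronic energy at B3LYP-D3(BJ)/def2-SVP in the gas phase of 19.2 kcal/mol above the complex of the two partners, with 2.44 Å for O9-C1 (bond order 0.06), 2.36 Å for N7-C4 (0.08).

Where does the transition state lie? The transition state is reached at 32% of the stretch of the path in which the bonds change.

The height of the climb comes next. How high does the transition state stand? The calculation gives a barrier of 28.3 kcal/mol at B3LYP-D3(BJ)/def2-SVP in the gas phase, in electronic energy, above the complex of the two partners. Beside it stands a barrier of 32.3 kcal/mol at ωB97M-V/def2-TZVP//B3LYP-D3(BJ)/def2-SVP in the gas phase, in electronic energy, above the complex of the two partners.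

How far have O9-C1 and N7-C4 come at the transition state, taken as a pair? At the transition state the two forming bonds stand, on average, at 26% of their change in bond order; under 40% counts as early and over 60% as late, so it is early; the per cent of the stretch measures something else, the place on the way. Along the path the bonds change in one stage.

The same pairs again, O9 with C1 and N7 with C4: the point at 51% of the stretch of the path in which the bonds change has an electronic energy at B3LYP-D3(BJ)/def2-SVP in the gas phase of 21.5 kcal/mol above the complex of the two partners, with 2.01 Å for O9-C1 (bond order 0.48), 1.78 Å for N7-C4 (0.71). The point at 51% of that stretch is not the path's end: its energy stands 61.8 kcal/mol above the minimum at the product end of the path. The whole step comes with a reaction energy of -40.3 kcal/mol at B3LYP-D3(BJ)/def2-SVP in the gas phase, in electronic energy, between the minima at the two ends of the path.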